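Take `O=C[C:8]([CH:4]=[CH2:1])=[CH2:7].N#Cc1cccc([CH:3]=[O:6])c1>>N#Cc1cccc([C@H:3]2[CH2:1][CH:4]=[C:8](C=O)[CH2:7][O:6]2)c1`. A formyl group sits on C8, directly beside the methylene end C7, and C4, beside the other methylene end C1, carries a hydrogen and no further group. In the second molecule the aldehyde carbon C3 carries a benzene ring with a cyano group in the meta position, and O6 is the aldehyde oxygen.

Which bonds change? Two bonds form, C1-C3 and C7-O6, and a six-membered ring closes through C3, C1, C4, C8, C7 and O6. C1-C4 and C8-C7 drop to single bonds, C3-O6 drops to a single bond, and C4-C8 rises to a double bond.

The step drawn here, read from left to right, is a hetero-Diels-Alder reaction of a diene with a heterodienophile.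

How high is the barrier, and how far does its number move with the kind of energy and with the starting point of the count? For the value that opens the account, here the level is ωB97M-V/def2-TZVP//B3LYP-D3(BJ)/def2-SVP in the gas phase, energies are told in electronic energy and a barrier is measured from the separated molecules, save where something else is named. In the calculation the climb to the saddle point comes out as a barrier of 22.6 kcal/mol at ωB97M-V/def2-TZVP//B3LYP-D3(BJ)/def2-SVP in the gas phase, in electronic energy, above the separated molecules. The reacting atoms of that transition state form a ring of six atoms, and its shape is exo.

What does each further kind of energy give? Next on the ladder stands a barrier of 24.1 kcal/mol at ωB97M-V/def2-TZVP//B3LYP-D3(BJ)/def2-SVP in the gas phase, in electronic energy with zero-point energy, above the separated molecules. Then comes a barrier of 23.4 kcal/mol at ωB97M-V/def2-TZVP//B3LYP-D3(BJ)/def2-SVP in the gas phase, in enthalpy, above the separated molecules. The step to free energy brings a barrier of 37.1 kcal/mol at ωB97M-V/def2-TZVP//B3LYP-D3(BJ)/def2-SVP in the gas phase, in free energy (harmonic, 1 atm), above the separated molecules. The treatment of low modes gives a barrier of 38.3 kcal/mol at ωB97M-V/def2-TZVP//B3LYP-D3(BJ)/def2-SVP in the gas phase, in free energy (low modes after Grimme, 1 atm), above the separated molecules.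

What remains is the standard state. The standard state of a free energy for dissolved species is the fixed concentration at which each species is taken to be present. On that footing the calculation arrives at a barrier of 35.2 kcal/mol at ωB97M-V/def2-TZVP//B3LYP-D3(BJ)/def2-SVP in the gas phase, in free energy (harmonic, 1 M), above the separated molecules. Beside it stands a barrier of 36.4 kcal/mol at ωB97M-V/def2-TZVP//B3LYP-D3(BJ)/def2-SVP in the gas phase, in free energy (low modes after Grimme, 1 M), above the separated molecules.

From where is the count made? The two molecules may start apart, or from the complex that they form. Counted from the complex of the two partners the barrier in electronic energy at B3LYP-D3(BJ)/def2-SVP in the gas phase is 6.1 kcal/mol higher than counted from the separated molecules. One caution: in a basis of this size each partner borrows the other's basis functions once the two are close, which lowers the complex and the transition state by a few kcal/mol against the separated molecules (basis-set superposition).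

How high is the climb from the complex itself? The saddle point stands at a barrier of 27.6 kcal/mol at ωB97M-V/def2-TZVP//B3LYP-D3(BJ)/def2-SVP in the gas phase, in electronic energy, above the complex of the two partners. For the free energy the figure is a barrier of 32.0 kcal/mol at ωB97M-V/def2-TZVP//B3LYP-D3(BJ)/def2-SVP in the gas phase, in free energy (harmonic, 1 M), above the complex of the two partners.

Where does the step lead?

The path shows a -18.1 kcal/mol reaction energy at B3LYP-D3(BJ)/def2-SVP in the gas phase, in electronic energy, between the minima at the two ends of the path.

The path also shows a -20.7 kcal/mol reaction energy at ωB97M-V/def2-TZVP//B3LYP-D3(BJ)/def2-SVP in the gas phase, in electronic energy, between the minima at the two ends of the path.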